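`O=[C:7]1[CH2:2][C@:5](c2ccc(Br)cc2)(C(F)(F)F)[O:9]1`

Look first at C5, class. What sits on it? A trifluoromethyl group and a bromophenyl group, and it is also bonded to C2 and O9. Next door, C2 is a methylene carbon, and C7 is the carbonyl carbon joined to both C2 and O9. The reactant holds a four-membered ring.

Here is the step as drawn: `O=[C:7]1[CH2:2][C@:5](c2ccc(Br)cc2)(C(F)(F)F)[O:9]1>>O=[C:7]=[CH2:2].FC(F)(F)[C:5](c1ccc(Br)cc1)=[O:9]`.

The step drawn here, read from left to right, is a [2+2] cycloreversion of a beta-lactone to a ketene and a carbonyl compound.

Two bonds break, C2-C5 and O9-C7, while C2-C7 rises to a double bond and C5-O9 rises to a double bond.

How high should the climb be, judging from the structures alone? The forecaster reasoned that the two groups on C5 should weaken C2-C5, and it expected fragmentation to be easier than for a bare ring of this kind. The forecaster pictured the four-centre arrangement at the saddle point as costly, and it judged that the substituents would trim that cost.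

And where should the products lie? The forecaster expected energy to be released by opening the ring and by forming the ketone's carbonyl bond. It reasoned that ketene would be a high-energy partner, and it judged that the trifluoromethyl ketone would be a less stabilized carbonyl. The forecaster concluded that the products should lie above the reactant.

Keep one convention in mind: barriers are counted from the reactant at its lowest located minimum; unless something else is named they are given in electronic energy, in the gas phase, at ωB97M-V/def2-TZVP//B3LYP-D3(BJ)/def2-SVP. For the saddle point, the calculation gives a barrier in electronic energy above the reactant at its lowest located minimum at ωB97M-V/def2-TZVP//B3LYP-D3(BJ)/def2-SVP in the gas phase that comes to 58.8 kcal/mol. On the height of the climb, the blind forecast of 38.0 kcal/mol for the barrier in electronic energy above the reactant at its lowest located minimum at ωB97M-V/def2-TZVP//B3LYP-D3(BJ)/def2-SVP in the gas phase lies 20.8 kcal/mol under the calculated value.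

Now let the nuclei have their zero-point motion. You then have a barrier in electronic energy with zero-point energy above the reactant at its lowest located minimum at ωB97M-V/def2-TZVP//B3LYP-D3(BJ)/def2-SVP in the gas phase that comes to 56.0 kcal/mol.

What comes next? The enthalpy of activation is the enthalpy difference between the saddle point and the reactant, which adds thermal motion and a pressure-volume term to the zero-point-corrected energy. Here you find a barrier in enthalpy above the reactant at its lowest located minimum at ωB97M-V/def2-TZVP//B3LYP-D3(BJ)/def2-SVP in the gas phase that comes to 56.4 kcal/mol.

The harmonic treatment then brings a barrier in free energy (harmonic, 1 atm) above the reactant at its lowest located minimum at ωB97M-V/def2-TZVP//B3LYP-D3(BJ)/def2-SVP in the gas phase that comes to 55.6 kcal/mol. Treat the low modes after Grimme and you arrive at a barrier in free energy (low modes after Grimme, 1 atm) above the reactant at its lowest located minimum at ωB97M-V/def2-TZVP//B3LYP-D3(BJ)/def2-SVP in the gas phase that comes to 55.5 kcal/mol. Change the standard state, and the harmonic treatment gives a barrier in free energy (harmonic, 1 M) above the reactant at its lowest located minimum at ωB97M-V/def2-TZVP//B3LYP-D3(BJ)/def2-SVP in the gas phase that comes to 55.6 kcal/mol. The Grimme treatment gives a barrier in free energy (low modes after Grimme, 1 M) above the reactant at its lowest located minimum at ωB97M-V/def2-TZVP//B3LYP-D3(BJ)/def2-SVP in the gas phase that comes to 55.5 kcal/mol.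

From where else can you count? Your other zero is the end of the path itself, which gives a barrier in electronic energy above the minimum at the reactant end of the path at ωB97M-V/def2-TZVP//B3LYP-D3(BJ)/def2-SVP in the gas phase that comes to 58.8 kcal/mol.

Where does the step lead?

The path shows a 27.9 kcal/mol reaction energy in electronic energy between the minima at the two ends of the path at ωB97M-V/def2-TZVP//B3LYP-D3(BJ)/def2-SVP in the gas phase.

Its geometry level shows a 24.6 kcal/mol reaction energy in electronic energy between the minima at the two ends of the path at B3LYP-D3(BJ)/def2-SVP in the gas phase.

The step also carries a 31.8 kcal/mol reaction energy in electronic energy between the separate, relaxed molecules of the two sides at ωB97M-V/def2-TZVP//B3LYP-D3(BJ)/def2-SVP in the gas phase.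

The blind forecast of 8.0 kcal/mol for the reaction energy in electronic energy between the separate, relaxed molecules of the two sides at ωB97M-V/def2-TZVP//B3LYP-D3(BJ)/def2-SVP in the gas phase lies 23.8 kcal/mol under the calculated value.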